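This case begins with a forecaster who had the drawn structures and nothing computed. The reaction as drawn is `O=C1CC[N+:6](=[CH2:4])[N-:9]1.FC(F)[C:7]#[CH:8]>>O=C1CC[N:6]2[CH2:4][C:7](C(F)F)=[CH:8][N:9]12`. Energies, lengths, bond orders and charges from the calculation all lay outside the forecaster's view. The step drawn here, read from left to right, is a 1,3-dipolar cycloaddition of an azomethine imine to an alkyne. Partner A is `[CH2:4]=[N+:6]1CCC(=O)[N-:9]1`, which bears C4, N6 and N9, and partner B is `[CH:8]#[C:7]C(F)F`, which bears C7 and C8.

The drawing itself offers a fair amount. Partner A is a five-membered ring that holds a carbonyl group. Its N6 carries the formal positive charge and the exocyclic methylene carbon C4, while its N9 carries the formal negative charge and is bonded to the carbonyl carbon. In partner B, C7 bears the difluoromethyl group and C8 is the terminal carbon of the triple bond. Two bonds form, C4-C7 and N9-C8, and the product is `O=C1CCN2CC(C(F)F)=CN12`.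

The forecaster reasoned that the difluoromethyl group would polarise the alkyne and make C8 the more electrophilic site. The forecaster reasoned that N9 would be the most nucleophilic end of partner A, with its formal negative charge. The forecaster concluded that N9-C8 would be noticeably more developed at the transition state than C4-C7, and that C4-C7 would be the longer of the two. The forecaster expected the triple bond to pay for having to bend. The forecaster thought the difluoromethyl group would give only moderate activation, and it set its figure for the barrier from these two considerations. The forecaster pictured a transition state in the middle of the path, with the new nitrogen-carbon interaction already established.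

From here on the account is the calculation's. The path has a single stage. Its saddle point has a single imaginary frequency of 378i cm-1. Taking the carbon-carbon contact, the optimised geometry has C4-C7 at 2.22 Å at the transition state. The forecast of 2.45 Å for C4-C7 is 0.23 Å longer than the calculated value. For the contact between nitrogen and carbon, the same structure has N9-C8 at 2.22 Å. The forecast of 2.15 Å for N9-C8 is 0.07 Å shorter than the calculated value and counts as a hit. In the finished product the two new bonds stand with C4-C7 at 1.52 Å at the product end of the path and N9-C8 at 1.38 Å.

Distances are one measure of progress, and bond orders are another. Here, by bond order is meant the Wiberg bond order in the IAO basis, by charge the IAO charge, at B3LYP-D3(BJ)/def2-SVP. The saddle point carries C4-C7 with a bond order of 0.31 at the transition state and N9-C8 with a bond order of 0.28. Within the partners themselves, the computed structure has C4-N6 with a bond order of 1.42 and C7-C8 with a bond order of 2.50. C4-C7 has made 30% of its change in bond order, and N9-C8 has made 25% of its change in bond order. On average the two forming bonds stand at 27% of their change in bond order. The same structure has a synchronicity of 0.90 at the transition state. The blind forecast that the transition state would be central does not hold: the transition state is early.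

Between the two partners, partner A has given up 0.09 e of charge at the transition state, and partner B has taken up 0.09 e of charge at the transition state. On the frontier orbitals, the gap from the HOMO of partner A to the LUMO of partner B at B3LYP-D3(BJ)/def2-SVP, 6.1 eV, is smaller than the gap from the HOMO of partner B to the LUMO of partner A at B3LYP-D3(BJ)/def2-SVP, 6.8 eV.

The energies come next. For these, unless the sentence names something else, read every energy as electronic energy at ωB97M-V/def2-TZVP on geometries from B3LYP-D3(BJ)/def2-SVP in the gas phase and every barrier as measured from the complex of the two partners. On the cost of reaching the saddle-point geometry, the electronic distortion energy of partner B at B3LYP-D3(BJ)/def2-SVP in the gas phase, 8.4 kcal/mol, is smaller than that of partner A, 10.6 kcal/mol. Against that cost stands an electronic interaction energy of -19.2 kcal/mol between the two distorted partners at the transition state at B3LYP-D3(BJ)/def2-SVP in the gas phase. Across the whole step the calculation has a reaction energy of -56.7 kcal/mol at ωB97M-V/def2-TZVP//B3LYP-D3(BJ)/def2-SVP in the gas phase, in electronic energy, between the minima at the two ends of the path. The height of the barrier remains. On the geometries optimised at B3LYP-D3(BJ)/def2-SVP, the saddle point's and those of the minima on both sides, the barrier in electronic energy above the complex of the two partners in the gas phase comes to 10.4 kcal/mol at B3LYP-D3(BJ)/def2-SVP, 11.6 kcal/mol at B3LYP/6-31G(d), 12.2 kcal/mol at B3LYP-D3(BJ)/def2-TZVP, 13.3 kcal/mol at M06-2X/def2-TZVP and 12.3 kcal/mol at ωB97M-V/def2-TZVP. The blind forecast of 17.0 kcal/mol for the barrier in electronic energy above the complex of the two partners at ωB97M-V/def2-TZVP//B3LYP-D3(BJ)/def2-SVP in the gas phase lies 4.7 kcal/mol over the calculated value.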